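`CC1(N)C[CH:2](O)[C:6]1(C)[OH:1]`

Which bonds have to be made and broken among O1, C2, C6 and H1 in `CC1(N)C[CH:2](O)[C:6]1(C)[OH:1]>>CC(N)(C[CH2:2]O)[C:6](C)=[O:1]`? A class here gathers steps in which the same bonds change; in this step a carbon-hydrogen bond forms, a carbon-carbon bond breaks, a hydrogen-oxygen bond breaks and a carbon-oxygen single bond becomes a double bond; its fellow members are steps that start from one molecule, from two public data sets, recomputed here. In the steps of one class the same bonds change and the same ones share an atom; the members have at most 10 non-hydrogen atoms.

What is the starting molecule? It is a cyclobutane, a ring of four carbons. C6 carries a methyl group and the hydroxy group made of O1 and H1, and it is bonded to C2 in the ring. Its other ring neighbour is the carbon with an amino group and a methyl group. C2 carries a hydroxy group of its own and one hydrogen, and its other ring neighbour is a methylene carbon.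

Where does H1 end up? O1-H1 breaks and C2-H1 forms, so H1 ends up on C2. The ring bond C2-C6 breaks in the same step, and C6-O1 rises to a double bond. At the saddle point the reacting atoms O1, H1, C2 and C6 form a ring of four atoms.

What is new in the product? An open chain stands where the ring was. C6 is now a ketone carbon, bearing O1, its methyl group and the carbon with the amino group. C2 is the end of a primary alcohol, bearing the former H1, its other hydrogen, the hydroxy group and the methylene carbon.

In this class one molecule passes through the saddle point; level, geometries and harmonic frequencies: B3LYP-D3(BJ)/def2-SVP, gas phase; both barriers count from the minimum at the reactant end of the path. Zero-point energy is what a molecule's vibrations keep at absolute zero; a barrier takes in its change from starting point to saddle point. A correction of -3.9 kcal/mol leads from this step's barrier of 72.8 kcal/mol in electronic energy to 68.9 kcal/mol with zero-point energy. The class is counted over 191 steps: their median correction is -4.9 kcal/mol, and four in five of them fall between -5.7 kcal/mol and -3.9 kcal/mol; the step told here lies at the upper end of that range. With only the electronic barrier of a further step in hand: take off 4.9 kcal/mol, keep 1.0 kcal/mol as margin; at least four of five counted steps lay inside. Applied here the rule yields 67.9 kcal/mol, the calculation 68.9 kcal/mol; that leaves 1.0 kcal/mol, which is inside the margin.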